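In `CO[C:1](=[O:3])[C:6](C)(C)[NH2:2]`, an amino ester, the carbonyl carbon C1 carries the doubly bonded oxygen O3 and a methoxy group. Its neighbour C6 bears no hydrogen: its four neighbours are C1, two methyl groups and the primary amino nitrogen N2. The step leads to `CO[C:1]1([NH2:2])[O:3][C:6]1(C)C`, an oxirane and an isomer of the reactant, with one molecule on each side of the arrow. Both structures are uncharged as drawn. Steps of two public data sets, computed anew, with the same pattern of forming, breaking and order-changing bonds between the same elements make up its class. Set side by side, the two structures place the nitrogen on different carbons: N2 is bonded to C6 in the reactant and to C1 in the product. The C6-N2 bond breaks and the C1-N2 bond forms in the same step. O3, bonded to C1 alone in the reactant, acquires a second bond: the C6-O3 bond forms, and C1-O3 drops to a single bond. The carbon-carbon bond between C1 and C6 is present on both sides. The two hydrogens on N2, the methoxy group on C1 and the two methyl groups on C6 keep their places. The reacting atoms are thus C1, N2, C6 and O3. At the saddle point the reacting atoms form a ring of four atoms. New in the product is a three-membered ring of C1, O3 and C6. The carbonyl group of the ester is gone: C1 now bears the methoxy group, the amino group, O3 and C6, all by single bonds, and C6 bears its two methyl groups, O3 and C1. On geometries from B3LYP-D3(BJ)/def2-SVP throughout: electronic energies in the gas phase, with barriers from the minimum at the reactant end of the path. This step's barrier reads 77.2 kcal/mol at M06-2X/def2-TZVP and 75.2 kcal/mol at ωB97M-V/def2-TZVP, a move by -2.0 kcal/mol. For that change the class's median is -0.6 kcal/mol over 96 steps computed alike; eight of ten lie between -2.4 kcal/mol and +0.5 kcal/mol; this step lies inside that span. A next step of this class computed alike: its barrier at M06-2X/def2-TZVP plus the class's median, give or take 1.8 kcal/mol, is what to expect at ωB97M-V/def2-TZVP: it held in eight of ten or more of these steps. For this step the sum is 76.6 kcal/mol and the barrier at ωB97M-V/def2-TZVP 75.2 kcal/mol: 1.4 kcal/mol apart, within the allowance; without the median added the miss is 2.0 kcal/mol; this step is itself among the 96 steps counted.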